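In the step `COc1ccccc1[C@H:3]([F:8])[CH2:9][SiH2:6]C>>COc1ccccc1[CH:3]=[CH2:9].C[SiH2:6][F:8]`, C3 bears F8 and an aryl ring with an ortho methoxy group, and the neighbouring C9 is a methylene carbon bonded to Si6, which also bears a methyl group. The new Si6-F8 bond forms, Si6-C9 and C3-F8 break, and C9-C3 rises to a double bond. The step drawn here, read from left to right, is a four-centre beta-elimination of a 2-substituted ethylsilane.

From these structures the forecaster pictured a cyclic transition state with the fluorine passing from C3 to Si6. The forecaster reasoned that the methoxy-bearing ring would stabilise the positive charge building on C3. It reasoned that the silicon would also help by accepting the departing fluoride. The forecaster judged that the strong carbon-fluorine bond would have to break substantially before the silicon-fluorine bond was well formed, so the barrier should reflect that cost. For the overall change, the forecaster reasoned that the silicon-fluorine bond gained would far exceed the silicon-carbon bond lost. It thought that the new carbon-carbon pi bond conjugated with the ring would compensate for the lost carbon-fluorine bond. The forecaster concluded that the reaction should be clearly exothermic.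

As a convention, unless something else is named, an energy here is an electronic energy at ωB97M-V/def2-TZVP on geometries from B3LYP-D3(BJ)/def2-SVP in the gas phase and a barrier is counted from the reactant at its lowest located minimum. The calculation gives a 30.9 kcal/mol barrier at ωB97M-V/def2-TZVP//B3LYP-D3(BJ)/def2-SVP in the gas phase, in electronic energy, above the reactant at its lowest located minimum. Concerning the height of this climb, the blind forecast of 30.0 kcal/mol for the barrier in electronic energy above the reactant at its lowest located minimum at ωB97M-V/def2-TZVP//B3LYP-D3(BJ)/def2-SVP in the gas phase proved 0.9 kcal/mol too low, which counts as a hit.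

Zero-point energy enters next, giving a 29.3 kcal/mol barrier at ωB97M-V/def2-TZVP//B3LYP-D3(BJ)/def2-SVP in the gas phase, in electronic energy with zero-point energy, above the reactant at its lowest located minimum. Enthalpy yields a 29.3 kcal/mol barrier at ωB97M-V/def2-TZVP//B3LYP-D3(BJ)/def2-SVP in the gas phase, in enthalpy, above the reactant at its lowest located minimum.

The free energy of activation is the difference in free energy between the saddle point and the reactant from which the step starts. The harmonic treatment of the vibrations yields a 29.3 kcal/mol barrier at ωB97M-V/def2-TZVP//B3LYP-D3(BJ)/def2-SVP in the gas phase, in free energy (harmonic, 1 atm), above the reactant at its lowest located minimum. The low modes handled after Grimme bring a 29.5 kcal/mol barrier at ωB97M-V/def2-TZVP//B3LYP-D3(BJ)/def2-SVP in the gas phase, in free energy (low modes after Grimme, 1 atm), above the reactant at its lowest located minimum. The molar standard state brings a 29.3 kcal/mol barrier at ωB97M-V/def2-TZVP//B3LYP-D3(BJ)/def2-SVP in the gas phase, in free energy (harmonic, 1 M), above the reactant at its lowest located minimum and, with the Grimme treatment, a 29.5 kcal/mol barrier at ωB97M-V/def2-TZVP//B3LYP-D3(BJ)/def2-SVP in the gas phase, in free energy (low modes after Grimme, 1 M), above the reactant at its lowest located minimum.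

Back in electronic energy, a second starting point yields a 27.8 kcal/mol barrier at ωB97M-V/def2-TZVP//B3LYP-D3(BJ)/def2-SVP in the gas phase, in electronic energy, above the minimum at the reactant end of the path.

The step ends in styrene and fluorosilane products, and three figures describe that end. The step shows a -21.8 kcal/mol reaction energy at ωB97M-V/def2-TZVP//B3LYP-D3(BJ)/def2-SVP in the gas phase, in electronic energy, between the minima at the two ends of the path. The calculation also has a -20.5 kcal/mol reaction energy at B3LYP-D3(BJ)/def2-SVP in the gas phase, in electronic energy, between the minima at the two ends of the path. The step further shows a -13.9 kcal/mol reaction energy at ωB97M-V/def2-TZVP//B3LYP-D3(BJ)/def2-SVP in the gas phase, in electronic energy, between the separate, relaxed molecules of the two sides. The blind forecast of -25.0 kcal/mol for the reaction energy in electronic energy between the separate, relaxed molecules of the two sides at ωB97M-V/def2-TZVP//B3LYP-D3(BJ)/def2-SVP in the gas phase proved 11.1 kcal/mol too low.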